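Start at the reactant end of the path, where every bond still stands as drawn in the reactant, a four-membered cyclic ester with two groups on one of its ring carbons. Written out, the step runs `CC[C@@:4]1(c2cc(F)cc(F)c2)[CH2:7][C:8](=O)[O:2]1>>CC[C:4](c1cc(F)cc(F)c1)=[CH2:7].O=[C:8]=[O:2]`.

The step drawn here, read from left to right, is a loss of carbon dioxide from a beta-lactone ([2+2] cycloreversion to an alkene).

The reactant is `CC[C@@:4]1(c2cc(F)cc(F)c2)[CH2:7][C:8](=O)[O:2]1`, and the quickest way to read it is to walk round the ring. C4 carries no hydrogen and is a stereocentre as drawn. Inside the ring it is bonded to the oxygen O2 and to the methylene carbon C7. Outside the ring it bears an ethyl group and a phenyl ring with a fluorine at each of its two meta positions. C7 bears only its two hydrogens and links C4 to C8. C8 is the carbonyl carbon: it holds a double bond to an oxygen outside the ring and a single bond to O2. O2 closes the ring back to C4 as the ester oxygen.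

Now compare the two sides of the arrow. One molecule becomes two, and nothing is added. Two ring bonds break: C7-C8 and C4-O2. These two share no atom. The other two ring bonds stay in place and change their order. C7-C4 rises to a double bond, and O2-C8 rises to a double bond. The alkene product is `[CH2:7]=[C:4](CC)c1cc(F)cc(F)c1`. Its C4 keeps the ethyl group and the fluorinated phenyl ring and is no longer a stereocentre, while C7 has become a methylene end with both hydrogens still on it. The other product is `O=[C:8]=[O:2]`, carbon dioxide, made up of C8, O2 and the old carbonyl oxygen, which stays on C8 throughout. The ethyl group and the phenyl ring are simply carried along on C4.

What a chemist wants to know next is how far these two breaking bonds have come when the step reaches its saddle point, and where this step stands among others of its class.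

A bond's progress is the share made of its change in Wiberg bond order from end to end of the path; the energies, electronic, in the gas phase, at B3LYP-D3(BJ)/def2-SVP, count from the minimum at the reactant end of the path. The barrier comes to 33.0 kcal/mol, the reaction energy to -14.0 kcal/mol. At the saddle point C7-C8 measures 1.73 Å (bond order 0.62) and C4-O2 measures 2.23 Å (bond order 0.16). At the saddle point the two breaking bonds have come 58% of their way on the mean; its class, 170 steps computed alike, has a median of 59%, with eight of ten from 56% to 60%: this step lies inside that span. Halved at the median of their reaction energies, -14.9 kcal/mol, these steps show a median of 58% at the saddle points of the more downhill half and of 59% in the other half: within a point of each other: in this class the two halves do not part; this step is of the less downhill half. Three classes, computed alike and ordered by their median reaction energies, each with that median and, behind it, the median of how far the bonds have come at its saddle points: 88 steps of the kind an allylboration of an aldehyde: -35.9 kcal/mol, 38%; this step's own class, 170 steps: -14.9 kcal/mol, 59%; 134 steps of the kind a Nazarov cyclisation: -5.8 kcal/mol, 40%. Over the steps of this step's class the bond in C7-C8's place is the further along at the saddle point in 0 of every 100, the one in C4-O2's place in 98; in 2 the two are level or no call can be made; in this step C4-O2 is the further along. A next step of this step's class has 3 points to allow for around the class's median: eight of ten or more of its steps keep within that.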